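What happens to the atoms in this step, and how high is the climb: `CC(C)C/[CH:6]=[CH:8]/[CH2:2][N:7]=[N+:1]=[N-:5]>>CC(C)C[C@@H:6]([CH:8]=[CH2:2])[N:5]=[N+:1]=[N-:7]`?

Start with what has to be made and broken: N5-C6 forms and N7-C2 breaks. Now read the labels along the chain. In the reactant, N7 sits on C2, a methylene end. C2 is joined to C8, and C8 is double-bonded to C6, which carries the isobutyl group. In the product, N5 sits on C6, and C6 still holds that group. In the same step, C8-C6 drops to a single bond and C2-C8 rises to a double bond. The three nitrogens stay in a chain with N1 in the middle, and the drawing has both nitrogen-nitrogen bonds double on each side. The formal negative charge stands on N5 in the reactant and on N7 in the product.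

As drawn, from left to right, this step is a [3,3]-sigmatropic shift of an allylic azide (Winstein rearrangement).

That leaves several open questions. Does anything lie between the two ends? How long are the two reacting bonds at the saddle point, and how far has each come? Does N5 gather charge as it reaches C6? How high is the climb, and where does the step end?

Take the path itself. Along the path the bonds change in one stage. The saddle point has a single imaginary frequency of 306i cm-1. Its geometry shows lengths of 2.11 Å for N5-C6 and 2.13 Å for N7-C2 at the transition state. For scale, the ends of the path show N7-C2 measuring 1.48 Å at the reactant end of the path and N5-C6 measuring 1.50 Å at the product end of the path.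

Now for a second measure of progress. The bond orders are of Wiberg's kind, in the IAO basis and the charges are IAO charges, at B3LYP-D3(BJ)/def2-SVP. N5-C6 stands at 38% of its change in bond order at the transition state, and N7-C2 stands at 64% of its change in bond order. At the transition state, N5-C6 is less advanced than N7-C2. The two forming and breaking bonds have made 51% of their change in bond order on average at the transition state, and the transition state is central.

What about the other bonds in the chain? Across the three carbons stand C2-C8 with a bond order of 1.50 at the transition state and C8-C6 with a bond order of 1.42. Across the three nitrogens stand N1-N5 with a bond order of 1.89 and N7-N1 with a bond order of 1.91.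

Next comes the question of charge. The azide end shows a charge of -0.20 e on N5 at the reactant end of the path and a charge of -0.31 e on N5 at the transition state. The carbon it reaches shows a charge of -0.11 e on C6 at the reactant end of the path and a charge of -0.01 e on C6 at the transition state.

That leaves the energy. What follows is electronic energy at ωB97M-V/def2-TZVP on geometries from B3LYP-D3(BJ)/def2-SVP in the gas phase wherever nothing else is named, with each barrier counted from the reactant at its lowest located minimum. The climb to the saddle point comes to a barrier of 26.3 kcal/mol in electronic energy above the reactant at its lowest located minimum at ωB97M-V/def2-TZVP//B3LYP-D3(BJ)/def2-SVP in the gas phase. And where does the step end? The calculation gives a reaction energy of 0.9 kcal/mol in electronic energy between the separate, relaxed molecules of the two sides at ωB97M-V/def2-TZVP//B3LYP-D3(BJ)/def2-SVP in the gas phase.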